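On the sulfine `[O-:6]/[S+:9]=[CH:3]/c1ccc(Cl)cc1`, the carbon C3 carries a hydrogen and a phenyl ring with chlorine para to it, and C3 is double-bonded to S9, which holds O6; the drawing puts a formal positive charge on S9 and a formal negative charge on O6. On the alkyne `[CH:4]#[C:8]C(F)(F)F`, the triple bond joins C4, which carries a hydrogen, to C8, which carries a trifluoromethyl group. The product is `FC(F)(F)C1=C[C@H](c2ccc(Cl)cc2)SO1`, and the whole change, with its atoms labelled, is `Clc1ccc(/[CH:3]=[S+:9]/[O-:6])cc1.FC(F)(F)[C:8]#[CH:4]>>FC(F)(F)[C:8]1=[CH:4][C@H:3](c2ccc(Cl)cc2)[S:9][O:6]1`. As drawn, from left to right, this step is a 1,3-dipolar cycloaddition of a sulfine (a thiocarbonyl oxide) to an alkyne. This sulfine has two forms, and this step starts from the one with the larger group on carbon across from the oxygen; its barrier and reaction energy count from that form alone. Two bonds form. The new bond C3-C4 links the aryl-bearing carbon of the sulfine to the hydrogen-bearing end of the alkyne, and the new bond O6-C8 links the negatively charged oxygen to the carbon with the trifluoromethyl group. C3-S9 drops to a single bond. C4-C8 drops to a double bond. The formal charges on S9 and O6 are absent from the product, where S9 is bonded to C3 and O6 alone. The ring of the product runs through C3, C4, C8, O6 and S9. C3 has four different neighbours there, its hydrogen, the aryl ring, C4 and S9, and the drawing gives it one configuration. The barriers told here are electronic energies, all at B3LYP-D3(BJ)/def2-SVP; a solvent model enters by single points alone, on the geometries optimised in the gas phase; each barrier stands above the separated molecules. The barrier of this step is 8.3 kcal/mol in the gas phase, 9.9 kcal/mol in a conductor-like polarizable continuum model of acetonitrile; the shift with the change of medium is +1.6 kcal/mol. Among the steps counted for the class, 695 in all, the same change of medium shifts the barrier by +3.1 kcal/mol in the median, and by +1.5 kcal/mol to +4.2 kcal/mol in eight of ten; this step is one of the counted; it lies within that span. When a further step of the class is taken up, the class's rule gives that step's barrier in the conductor-like model of acetonitrile as the one in the gas phase plus 3.1 kcal/mol; the margin that goes with the estimate is 1.6 kcal/mol, the farthest that the span runs from its median; the margin speaks of the shift alone and leaves open whether the continuum model is right; more than half of the median shift is margin here (1.6 kcal/mol of 3.1 kcal/mol): the direction carries to a further step, the size much less so. With this step's own numbers the rule reads 8.3 kcal/mol plus 3.1 kcal/mol, or 11.4 kcal/mol; in the conductor-like model of acetonitrile the calculation finds 9.9 kcal/mol; the gap, 1.5 kcal/mol, lies inside the margin; had nothing been added, 1.6 kcal/mol would lie between the two. The def2-SVP basis is too small for the bonds of oxidised sulfur. On the same geometries the more reliable ωB97M-V/def2-TZVP gives this step a gas-phase barrier of 17.0 kcal/mol.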